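Look at the drawing: `c1(ccccc1)CC/[CH:1]=[CH:9]/C(=O)c1ccc(cc1)C.[CH:7]1C[CH:3]=[CH:2][CH:6]=1>>O=C(c1ccc(C)cc1)[C@H:9]1[C@H:3]2[CH:2]=[CH:6][C@H:7](C2)[C@@H:1]1CCc1ccccc1`. Which groups sit on the reacting atoms? In the substrate, C9 bears the carbonyl group, whose carbon also holds a benzene ring with a methyl group. C1 bears a chain of two methylene groups capped by a phenyl ring. The cyclopentadiene is a five-membered ring. Its carbons C7, C6, C2 and C3 carry only hydrogen, and a methylene group links C3 to C7.

Which bonds have to change? C1-C7 and C9-C3 form. C9-C1, C7-C6 and C2-C3 each drop to a single bond, and C6-C2 becomes double. The reaction is a Diels-Alder reaction.

What would you expect from these structures? The forecaster reasoned that the ketone would polarise the alkene. Electron flow from the diene should then run mainly into C1. C1-C7 should therefore be the shorter of the two forming bonds at the saddle point. The forecaster expected the alkyl chain on C1 to reduce the electrophilicity of the alkene. That chain should leave C1-C7 slightly longer than with an unsubstituted vinyl ketone.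

For the barrier, the forecaster judged the aryl ketone only a moderate activator. The ring on the carbonyl group should donate into it and reduce its pull. The forecaster thought the pre-organised cyclopentadiene very reactive. It also expected part of the contact between the partners to be given up at the transition state, which would add to the barrier. Structures and energies were taken from the neural network potential OrbMol v2. The potential was fitted to ωB97M-V/def2-TZVPD. Geometries and energies both carry a correction from a small network trained on like steps at the potential's target DFT level.

Now look at the saddle point itself. The optimised structure shows lengths of 2.07 Å for C1-C7 and 2.36 Å for C9-C3 at the saddle. The forecast of 2.10 Å for C1-C7 was 0.03 Å too long. And for the other forming bond, the forecast of 2.40 Å for C9-C3 proved 0.04 Å too long.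

Next come the bond orders. GFN2-xTB provided the Wiberg bond orders and the charges. The forming bonds appear as C1-C7 with a bond order of 0.41 at the transition state and C9-C3 with a bond order of 0.24. The alkene bond of the substrate shows C9-C1 with a bond order of 1.43. Within the cyclopentadiene you find C7-C6 with a bond order of 1.42, C6-C2 with a bond order of 1.39 and C2-C3 with a bond order of 1.51.

How large is the barrier? The zero is the partners' complex, with gas-phase electronic energy. The calculation arrives at a barrier of 16.1 kcal/mol. The blind guess of 17.0 kcal/mol for the barrier proved 0.9 kcal/mol too high. One arrangement and conformer of the partners was followed, and a lower one may exist.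

And where does the step finish? The new bonds appear as C1-C7 measuring 1.56 Å in the path's last minimum and C9-C3 measuring 1.57 Å in the path's last minimum. For the energy of the whole step, you have a -25.4 kcal/mol reaction energy from one end of the path to the other. The carbonyl group on the alkene lies under the diene (endo), and the other approach is not told here.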